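The reactant `C[Si](C)(C)[C:4]1=[CH:8][CH2:2][O:6][S@@:1](=O)[CH2:9]1` is a six-membered ring in which sulfur S1 is joined to the ring oxygen O6 and to the methylene carbon C9, and carries one further oxygen outside the ring. C9 is attached to C4, the carbon that bears the trimethylsilyl group. C4 is doubly bonded to C8, and C8 is attached to the methylene carbon C2, which is bonded to O6. In the step considered, C9-S1 breaks and C2-O6 breaks. C9-C4 rises to a double bond, C8-C2 rises to a double bond and O6-S1 rises to a double bond, while C4-C8 drops to a single bond. The products are the silyl-substituted diene `C=CC(=C)[Si](C)(C)C` and `O=S=O`. At the transition state the reacting atoms form a ring of six atoms, and its shape is endo.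

From the structures alone, the forecaster reasoned that the silyl group on C4 would stabilise the character developing next to it and would ease the fragmentation somewhat. The forecaster thought that rings of this kind should give up their sulfur fragment on mild heating, and it reasoned that the barrier should be placed accordingly. For the energy balance, the forecaster argued that two single bonds would be traded for new double bonds. It expected the bonding within the ring to be favourable in itself, so that the electronic balance should lie slightly against the products.

A convention is needed at this point: barriers are counted from the reactant at its lowest located minimum; unless something else is named they are given in electronic energy, in the gas phase, at ωB97M-V/def2-TZVP//B3LYP-D3(BJ)/def2-SVP. For this fragmentation the calculation gives a 25.2 kcal/mol barrier in electronic energy above the reactant at its lowest located minimum at ωB97M-V/def2-TZVP//B3LYP-D3(BJ)/def2-SVP in the gas phase. The blind forecast of 21.0 kcal/mol for the barrier in electronic energy above the reactant at its lowest located minimum at ωB97M-V/def2-TZVP//B3LYP-D3(BJ)/def2-SVP in the gas phase lies 4.2 kcal/mol under the calculated value.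

The starting point of the count is the next matter. Following the path back from the saddle point yields a 25.2 kcal/mol barrier in electronic energy above the minimum at the reactant end of the path at ωB97M-V/def2-TZVP//B3LYP-D3(BJ)/def2-SVP in the gas phase.

The level of theory remains to be varied: with the saddle point and the minima on both sides kept as optimised at B3LYP-D3(BJ)/def2-SVP, the barrier in electronic energy above the reactant at its lowest located minimum in the gas phase comes to 19.5 kcal/mol at B3LYP-D3(BJ)/def2-SVP, 21.1 kcal/mol at B3LYP/6-31G(d), 16.3 kcal/mol at B3LYP-D3(BJ)/def2-TZVP, 24.8 kcal/mol at ωB97X-D/def2-TZVP and 25.2 kcal/mol at ωB97M-V/def2-TZVP. Each shift can be referred to the level of the geometry. Set against B3LYP-D3(BJ)/def2-SVP, B3LYP/6-31G(d)//B3LYP-D3(BJ)/def2-SVP raises the barrier, counted from the reactant at its lowest located minimum, by 1.6 kcal/mol, both in electronic energy in the gas phase. Set against B3LYP-D3(BJ)/def2-SVP, B3LYP-D3(BJ)/def2-TZVP//B3LYP-D3(BJ)/def2-SVP lowers the barrier, counted from the reactant at its lowest located minimum, by 3.2 kcal/mol, both in electronic energy in the gas phase. Set against B3LYP-D3(BJ)/def2-SVP, ωB97X-D/def2-TZVP//B3LYP-D3(BJ)/def2-SVP raises the barrier, counted from the reactant at its lowest located minimum, by 5.3 kcal/mol, both in electronic energy in the gas phase.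

The two sides of the step are separated by an 11.5 kcal/mol reaction energy in electronic energy between the separate, relaxed molecules of the two sides at ωB97M-V/def2-TZVP//B3LYP-D3(BJ)/def2-SVP in the gas phase. On that balance, the blind forecast of 4.0 kcal/mol for the reaction energy in electronic energy between the separate, relaxed molecules of the two sides at ωB97M-V/def2-TZVP//B3LYP-D3(BJ)/def2-SVP in the gas phase lies 7.5 kcal/mol under the calculated value.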